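Before anything changes there are two molecules: an isopropyl group on the nitrogen of a carbon-nitrogen double bond whose carbon carries a hydroxyl group, and a carbonyl compound with a methylene carbon. The labelled reaction is `C[CH:2](C)/[N:5]=[CH:4]\O.[O:9]=[CH2:8]>>C[C:2](C)=[N:5][CH:4](O)[CH2:8][OH:9]`. In it C4-C8 forms, O9-H2 forms and C2-H2 breaks. By name, partner A is `C[CH:2](C)/[N:5]=[CH:4]\O`, which bears C2, C4, N5 and H2, and partner B is `[CH2:8]=[O:9]`, which bears C8 and O9. In the calculation, at the reactant end of the path the two partners lie side by side in one complex.

Atom by atom, the IAO charge, at B3LYP-D3(BJ)/def2-SVP, in e at the reactant end of the path, then at the transition state, then at the product end: C4 0.21, 0.16, 0.18; N5 -0.32, -0.26, -0.32; C2 0.02, 0.04, 0.19; H2 0.11, 0.25, 0.34; O9 -0.37, -0.41, -0.53; C8 0.16, 0.01, -0.04.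

C8 is the methylene carbon of the carbonyl group, double-bonded to O9 in the drawing. The computed charges show that among the named atoms C8 has become more negative by 0.15 e on the way to the transition state, more than any other.

H2 is the hydrogen on the central carbon of the isopropyl group, next to the two methyl groups and the nitrogen. In the same set of charges, the largest shift toward positive charge among the named atoms on the way to the transition state is H2's: 0.14 e.

Bond by bond, the Wiberg order (IAO basis, at B3LYP-D3(BJ)/def2-SVP) at the reactant end of the path, the transition state, the product end: C4-C8 0.00, 0.38, 0.95; O9-H2 0.00, 0.44, 0.86; C2-H2 0.93, 0.40, 0.01; C4-N5 1.87, 1.48, 1.03; C2-N5 0.98, 1.31, 1.86; C8-O9 1.95, 1.42, 0.99.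

C2-H2 is the carbon-hydrogen bond of the isopropyl group, and C4-C8 joins the hydroxyl-bearing carbon to the methylene carbon. At the saddle point the reacting atoms form a ring of six atoms, and of the bonds that form or break, C2-H2, which breaks, has come furthest at the transition state, 57% of its change in bond order, and C4-C8, which forms, least, 40%.

Partner A holds the C2-H2 bond and both carbon-nitrogen bonds of the ring, partner B only the carbonyl group. For the two fragments the calculation finds that to reach its shape at the transition state partner A needs 39.4 kcal/mol of electronic energy and partner B 9.8 kcal/mol at B3LYP-D3(BJ)/def2-SVP in the gas phase: the larger part of the distortion is partner A's. Beside this cost stands an electronic interaction energy of -19.7 kcal/mol between the two distorted partners at the transition state at B3LYP-D3(BJ)/def2-SVP in the gas phase.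

The Wiberg orders of an atom's own changing bonds, summed at the reactant end of the path, then at the transition state, then at the product end: C8 (C4-C8 and C8-O9): 1.95, 1.80, 1.94, with its lowest value at the transition state; H2 (O9-H2 and C2-H2): 0.93, 0.84, 0.87, with less than 0.10 between the three.

The passage of H2 to O9 and the closing of the carbon-carbon bond in the same step come with a 38.3 kcal/mol barrier in electronic energy above the separated molecules at ωB97M-V/def2-TZVP//B3LYP-D3(BJ)/def2-SVP in the gas phase.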